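Begin with the groups that sit on the reacting atoms in this drawing: `Fc1ccc([C:3]#[N+:2][N-:7][CH:6]=[CH2:5])cc1>>Fc1ccc([C:3]2=[N:2][N:7]=[CH:6][CH2:5]2)cc1`. The step drawn here, read from left to right, is a 1,5-electrocyclisation of an N-vinyl nitrile imine.

What do you find at one end of the chain? C3 carries a para-fluorophenyl group, and the fluorine stands on that aryl ring, para to the ring carbon bonded to C3. A triple bond joins C3 to N2, and N2 bears the formal positive charge. Its neighbour N7 bears the formal negative charge and is bonded to C6. And at the other end? C6 carries one hydrogen and is joined by a double bond to C5, a methylene end with two hydrogens. Five atoms, C3, N2, N7, C6 and C5, make up an open chain, and its two ends are C3 and C5.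

Which bonds must change to reach the product? The two ends of the chain are joined: C3-C5 forms, and this is the one new bond of the step. The triple bond C3-N2 becomes a double bond. C6-C5 drops to a single bond, and N7-C6 rises to a double bond. Does any hydrogen move? None does: C5 still bears two and C6 still bears one.

What do you have at the end? The product, `Fc1ccc([C:3]2=[N:2][N:7]=[CH:6][CH2:5]2)cc1`, is a ring of five atoms with its two nitrogens side by side and no formal charges. C3 keeps the aryl group, and the methylene carbon C5 now stands between C3 and C6.

Both barriers are electronic energies in the gas phase, counted from the reactant at its lowest located minimum, on geometries from B3LYP-D3(BJ)/def2-SVP. This step's barrier is 18.9 kcal/mol at B3LYP/def2-SVP and 17.0 kcal/mol at B3LYP-D3(BJ)/def2-SVP: it moves by -1.9 kcal/mol. Over 100 steps of the class, computed alike, that change has a median of -1.5 kcal/mol; its middle eight tenths run from -2.0 kcal/mol to -0.7 kcal/mol: this step lies inside that span. For a next step of this class computed alike: add the class's median to the barrier at B3LYP/def2-SVP and allow for 0.8 kcal/mol: in eight of ten or more of these steps the sum lay that near the barrier at B3LYP-D3(BJ)/def2-SVP. On this step itself 18.9 kcal/mol with the median added gives 17.4 kcal/mol, 0.4 kcal/mol from the 17.0 kcal/mol at B3LYP-D3(BJ)/def2-SVP: within that allowance; with nothing added the two barriers lie 1.9 kcal/mol apart; this step is one of the 100 steps counted.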